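What is the barrier of this step, and what does it carry over to a next step of its class? In `CC[C:9](=[O:7])[CH-:1][N+:6]#[C:2]CC(=O)OC>>CC[c:9]1[o:7][c:2](CC(=O)OC)[n:6][cH:1]1`, the reactant holds a ketone carbonyl: C9 bears an ethyl group and is double-bonded to O7. C9 is also bonded to C1, which carries one hydrogen and a formal negative charge. C1 is bonded to N6, which carries a formal positive charge and a triple bond to C2. C2 bears a methylene group, and that methylene carries the methyl ester. The step drawn here, read from left to right, is a ring closure of a C-acyl nitrile ylide to an oxazole. O7 and C2 are the two ends of the chain O7, C9, C1, N6, C2, and the new bond C2-O7 joins them. C9-O7 drops to a single bond, C1-C9 rises to a double bond, and the triple bond C2-N6 drops to a double bond, written with localised bonds. The product `CC[c:9]1[cH:1][n:6][c:2](CC(=O)OC)[o:7]1` is an oxazole, a new five-membered ring that carries no formal charges, and C2 now bears O7 as well as N6 and its methylene group. Counted from the reactant at its lowest located minimum: electronic energies, gas phase, geometries from B3LYP-D3(BJ)/def2-SVP throughout. -1.2 kcal/mol: by so much this step's barrier moves from B3LYP-D3(BJ)/def2-SVP, 2.8 kcal/mol, to ωB97M-V/def2-TZVP, 1.6 kcal/mol. The median move among 53 steps of its class computed alike is -1.0 kcal/mol; eight of ten of those steps lie between -2.0 kcal/mol and -0.1 kcal/mol: this step lies inside that span. What carries over to a next step computed alike is the barrier at B3LYP-D3(BJ)/def2-SVP plus the class's median, with an allowance of 1.0 kcal/mol, as an estimate of the barrier at ωB97M-V/def2-TZVP: the sum lay that near in eight of ten or more of the steps counted. Left as it stands, this step's 2.8 kcal/mol at B3LYP-D3(BJ)/def2-SVP lies 1.2 kcal/mol from its barrier at ωB97M-V/def2-TZVP; the sum with the median is 1.8 kcal/mol, 0.2 kcal/mol the distance left: within the allowance. This step is not among the 53 steps counted.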